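`CS[C:7]([O:1][CH2:6][C:2](c1ccc([N+](=O)[O-])cc1)=[CH2:5])=[S:9]`

The oxygen O1 sits between two carbons: C7, which also carries a methylthio group and a double bond to the sulfur S9, and the methylene carbon C6. C6 is bonded to C2, and C2 bears a para-nitrophenyl ring and a double bond to the terminal methylene carbon C5. Read along the chain S9, C7, O1, C6, C2, C5, the drawn structure has a double bond at each end and three single bonds between them. The step as drawn is `CS[C:7]([O:1][CH2:6][C:2](c1ccc([N+](=O)[O-])cc1)=[CH2:5])=[S:9]>>CS[C:7](=[O:1])[S:9][CH2:5][C:2](c1ccc([N+](=O)[O-])cc1)=[CH2:6]`. The step drawn here, read from left to right, is a concerted [3,3] rearrangement of an O-allylic thiono compound to the S-allylic thiolo compound.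

Setting the two sides next to each other, S9-C5 forms and O1-C6 breaks. C7-O1 rises to a double bond and S9-C7 drops to a single bond, while C6-C2 rises to a double bond and C2-C5 drops to a single bond. The methylthio group stays on C7 and the para-nitrophenyl ring stays on C2.

The saddle point and the minima on both sides were optimised at B3LYP-D3(BJ)/def2-SVP in the gas phase, and every other level here is a single point on those geometries. At that saddle point the reacting atoms form a ring of six atoms, in the chair shape. How high does this saddle point stand above the reactant, and how far does that number differ from level to level? What separates the two sides of the step at each level?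

What follows is electronic energy at B3LYP-D3(BJ)/def2-SVP in the gas phase wherever nothing else is named, with each barrier counted from the reactant at its lowest located minimum. The other levels come one functional after another, and one basis set after another within a functional. In the opening case, set against B3LYP-D3(BJ)/def2-SVP, M06-2X/6-311+G(d,p)//B3LYP-D3(BJ)/def2-SVP raises the barrier, counted from the reactant at its lowest located minimum, by 3.9 kcal/mol, both in electronic energy in the gas phase. With the second basis set, set against B3LYP-D3(BJ)/def2-SVP, M06-2X/def2-TZVP//B3LYP-D3(BJ)/def2-SVP raises the barrier, counted from the reactant at its lowest located minimum, by 4.8 kcal/mol, both in electronic energy in the gas phase. For the remaining level, set against B3LYP-D3(BJ)/def2-SVP, ωB97X-D/6-311+G(d,p)//B3LYP-D3(BJ)/def2-SVP raises the barrier, counted from the reactant at its lowest located minimum, by 4.3 kcal/mol, both in electronic energy in the gas phase. As for the height of the saddle point itself, with the saddle point and the minima on both sides kept as optimised at B3LYP-D3(BJ)/def2-SVP, the barrier in electronic energy above the reactant at its lowest located minimum in the gas phase comes to 24.5 kcal/mol at B3LYP-D3(BJ)/def2-SVP, 28.4 kcal/mol at M06-2X/6-311+G(d,p), 29.3 kcal/mol at M06-2X/def2-TZVP and 28.8 kcal/mol at ωB97X-D/6-311+G(d,p).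

Now the two sides of the step. They stand apart by a reaction energy in electronic energy between the separate, relaxed molecules of the two sides at B3LYP-D3(BJ)/def2-SVP in the gas phase that comes to -13.8 kcal/mol. The series continues with a reaction energy in electronic energy between the separate, relaxed molecules of the two sides at M06-2X/6-311+G(d,p)//B3LYP-D3(BJ)/def2-SVP in the gas phase that comes to -13.4 kcal/mol, and next comes a reaction energy in electronic energy between the separate, relaxed molecules of the two sides at M06-2X/def2-TZVP//B3LYP-D3(BJ)/def2-SVP in the gas phase that comes to -12.4 kcal/mol. It closes with a reaction energy in electronic energy between the separate, relaxed molecules of the two sides at ωB97X-D/6-311+G(d,p)//B3LYP-D3(BJ)/def2-SVP in the gas phase that comes to -14.4 kcal/mol.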